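What does this step do at its reacting atoms, and where does it stand within its class? The reactant `CC[C@:2]1(c2ccccn2)[CH2:1][C:8](=O)[O:4]1` carries an ethyl group and a pyridine ring on C2, the pyridine ring bonded through the carbon next to its nitrogen, and C1 beside C2 is a methylene carbon; the products are `CC[C:2](c1ccccn1)=[CH2:1]` and `O=[C:8]=[O:4]`. As drawn, from left to right, this step is a loss of carbon dioxide from a beta-lactone ([2+2] cycloreversion to an alkene). The lactone ring of the reactant has four members. C8 is its carbonyl carbon, bonded to C1 and O4 and bearing a further oxygen by a double bond, and O4 is the ring oxygen between C8 and C2. C2 is a stereocentre in the reactant. One product is an alkene, with C2 as its substituted carbon and C1 as its methylene end. The other product is carbon dioxide, built from C8, O4 and the carbonyl oxygen. C1-C8 breaks and C2-O4 breaks. C1-C2, a single bond in the reactant, rises to a double bond. O4-C8, also a single bond in the reactant, rises to a double bond. No pair of atoms that stood apart in the reactant is bonded in the products. The two levels differ in how the energy is computed, not in the structures: the geometries are those of B3LYP-D3(BJ)/def2-SVP; a reaction energy is the difference between the separate, relaxed molecules of the two sides; the energies are electronic, in the gas phase. This step's reaction energy reads -11.1 kcal/mol at B3LYP/def2-SVP and -6.8 kcal/mol at B3LYP-D3(BJ)/def2-SVP; the shift is +4.3 kcal/mol. Over 172 counted steps of this class, the shift has its median at +4.2 kcal/mol; +3.4 kcal/mol to +4.8 kcal/mol holds eight of ten; this step is among those counted and lies inside that span. For a further step of this class, the reaction energy at B3LYP-D3(BJ)/def2-SVP is estimated as the one at B3LYP/def2-SVP plus 4.2 kcal/mol, with a margin of 0.8 kcal/mol, that span's farthest reach from its median; such a margin covers the move from one level to the other and says nothing of the error left at the second. On this step: -11.1 kcal/mol plus 4.2 kcal/mol gives -6.9 kcal/mol; at B3LYP-D3(BJ)/def2-SVP the calculation gives -6.8 kcal/mol; the difference, 0.1 kcal/mol, is inside the margin.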